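A: Begin with the groups next to the metal in this step. `[RhH2+:4]<-1(<-[P:6](C)(C)C)(<-[P:3](C)(C)C)(<-[OH:7]C)<-[CH2:8]=[CH:1]1C[NH:2][C@H]1c2c(noc2CCC1)O>>[RhH+:4]([C@H:1](C[NH:2][C@@H]1CCCc2onc(O)c12)[CH3:8])(<-[OH:7]C)(<-[P:3](C)(C)C)<-[P:6](C)(C)C`
B: In the starting complex Rh4 carries two trimethylphosphine ligands and methanol. Rh4 also holds two hydrides, one of them named H4, and the end alkene C1-C8 side-on.
A: How do I read the marks on those links to the metal?
B: An arrow marks a ligand atom that lends electrons to the metal, and neighbouring carbons with arrows are held side-on as one unit.
A: What charge does the whole thing carry?
B: The complex is a cation with one charge, treated without a counterion.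
A: Where do the numbers come from?
B: A neural network potential named OrbMol v2 produced both energies and geometries.
A: What hangs on the alkene?
B: From C1 a methylene group leads to N2, and N2 sits on a carbon ring fused to an isoxazole that bears a hydroxy group.
A: What kind of step is this?
B: As drawn, the step is an insertion of an alkene into one rhodium-hydrogen bond of a cationic dihydride.
A: Which atoms move?
B: C8-H4 forms, and Rh4-H4 and Rh4-C8 pass into an agostic contact.
A: Does the alkene have to turn first?
B: The alkene starts lined up with the bond from Rh4 to H4, so no turn is in the barrier.
A: Does the drawing of the end leave anything out?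
B: At the end H4 and C8 are held by Rh4 in an agostic contact, which the drawing omits.
A: How does H4 travel?
B: Rh4-H4 moves from 1.57 Å through 1.61 Å at the top to 1.85 Å. At the outset the angle Rh4-H4-C8 is 74°, at the top about 90°, at the finish 98°.
A: And its new partner?
B: At the finish C8-H4 is 1.18 Å. No length is given for C8-H4 in the transition structure, where the method is less sure.
A: What happens to the carbons on the metal?
B: At the outset Rh4-C8 is 2.28 Å, at the top 2.24 Å, at the finish 2.32 Å. At the top Rh4-C1 is 2.18 Å, at the finish 2.08 Å. C1-C8 is 1.37 Å at the outset, 1.42 Å at the top and 1.50 Å at the finish.
A: Do the phosphines respond?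
B: At the outset Rh4-P6 is 2.39 Å, at the top 2.34 Å, at the finish 2.23 Å. At the outset Rh4-P3 is 2.28 Å, at the top 2.31 Å, at the finish 2.37 Å.
A: Does the methanol hydrogen H7 stay near N2?
B: At the top the contact H7···N2 is 1.7 Å; it is 1.7 Å at the outset and 1.6 Å at the finish.
A: Now the energies. How were they treated?
B: OrbMol v2 imitates ωB97M-V/def2-TZVPD, and a small network taught at this level on like steps corrected its electronic energies. Electronic energies hold no zero-point energy, while a hydrogen moves in this step. Barriers count from the starting minimum, as gas-phase electronic energy. The step has to cross a 2.0 kcal/mol barrier. The barrier comes from a single initial conformer. Counted from the start, the final form is 4.8 kcal/mol lower.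
A: How firm is that barrier?
B: In one direction, forward or back, the barrier is near the error of the method.
A: Were other arrangements around the metal tried?
B: Forms with the ligands rearranged were not computed.
A: And the rest of the cycle?
B: The remaining steps of the cycle were not calculated.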